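`COC(=O)[c:9]1[n:10][cH:3][cH:5][n:1][n:8]1.CC[C:6](C)=[CH2:4]`

An ester group sits on C9 of the azine, and C6 of the alkene carries a methyl and an ethyl group, in the reaction as drawn: `COC(=O)[c:9]1[n:10][cH:3][cH:5][n:1][n:8]1.CC[C:6](C)=[CH2:4]>>CC[C@@:6]1(C)[C@@:9]2(C(=O)OC)[N:10]=[CH:3][C@H:5]([N:1]=[N:8]2)[CH2:4]1`. As drawn, from left to right, this step is a Diels-Alder reaction of an azine with an alkene.

What is each molecule? `COC(=O)[c:9]1[n:10][cH:3][cH:5][n:1][n:8]1` is a six-membered ring of three nitrogens and three carbons. N1 and N8 are neighbours, C9 stands between N8 and N10, C5 is bonded to N1, and C3 is bonded to N10. C3 and C5 each bear one hydrogen, and the methyl ester on C9 is the ring's one substituent. `[CH2:4]=[C:6](C)CC` is a terminal alkene: C4 is a methylene end, joined by the double bond to C6, and C6 bears no hydrogen.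

Which atoms join the two molecules? C9 and C5 stand opposite each other in the ring, with N10 and C3 on one side and N8 and N1 on the other. Two bonds form: C9-C6 joins the ring carbon with the ester group to the alkene carbon with the methyl and ethyl groups, and C5-C4 joins the ring carbon with its hydrogen to the methylene end.

Which bonds change their order? C6-C4 drops to a single bond. In the ring, C9-N8, N1-C5, C9-N10 and C3-C5 each drop to a single bond, and N8-N1 and N10-C3 each rise to a double bond.

What is new in `CC[C@:6]1(C)[CH2:4][C@@H:5]2[CH:3]=[N:10][C@@:9]1(C(=O)OC)[N:8]=[N:1]2`? It is a bicyclic frame with C9 and C5 as bridgeheads, joined by three bridges of two atoms each: N10 and C3, N8 and N1, and C6 and C4. C6 now bears four carbons.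

Electronic energies in the gas phase, barriers from the separated molecules; both levels on geometries from B3LYP-D3(BJ)/def2-SVP. The barrier of this step: 12.0 kcal/mol at B3LYP-D3(BJ)/def2-SVP; 17.0 kcal/mol at B3LYP-D3(BJ)/def2-TZVP; the move, +5.0 kcal/mol. Its class, 221 steps computed alike, has a median of +4.3 kcal/mol for that change, with eight of ten from +3.6 kcal/mol to +5.5 kcal/mol: this step lies inside that span. The barrier at B3LYP-D3(BJ)/def2-SVP with the class's median added came within 1.2 kcal/mol of the barrier at B3LYP-D3(BJ)/def2-TZVP in eight of ten or more of these steps: allow for as much on a next step of the class. Held against this step: the sum, 16.3 kcal/mol, lies 0.7 kcal/mol from the barrier at B3LYP-D3(BJ)/def2-TZVP, 17.0 kcal/mol: inside the allowance.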